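Start with what sits on the reacting carbons. The diene `C[C:2]1=[CH:8][CH:3]=[CH:9]C1` is a five-membered ring in which C2, C8, C3 and C9 carry the two double bonds; C2 bears a methyl group, C9 bears a hydrogen, and one methylene links C2 and C9. In the alkene `N#C/[CH:1]=[CH:6]\C#N`, C1 and C6 each carry a cyano group, both on the same side of the double bond. Two bonds form, C2-C1 and C9-C6. C8-C3 rises to a double bond. C2-C8 drops to a single bond, C3-C9 drops to a single bond, and C1-C6 drops to a single bond. The reacting atoms make a ring of six at the transition state, which is endo, and the product is `C[C@]12C=C[C@H](C1)[C@@H](C#N)[C@H]2C#N`.

From the structures alone, the forecaster reasoned that the two cyano groups pull electrons out of the alkene and make it a good partner for the diene. It reasoned that the ring keeps the diene in the shape it needs, so that the diene should need little bending. The methyl group on C2 was expected to add a small penalty through its contact with the neighbouring cyano group. For the reaction energy, the forecaster argued that trading two pi bonds for two sigma bonds should release a good deal of energy, and that the new bicyclic skeleton would take some of it back.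

A convention comes before any number: unless something else is named, an energy here is an electronic energy at ωB97M-V/def2-TZVP on geometries from B3LYP-D3(BJ)/def2-SVP in the gas phase, and a barrier is counted from the separated molecules. For this saddle point the calculation gives a barrier in electronic energy above the separated molecules at ωB97M-V/def2-TZVP//B3LYP-D3(BJ)/def2-SVP in the gas phase that comes to 8.9 kcal/mol. On the height of the climb, the blind forecast of 15.0 kcal/mol for the barrier in electronic energy above the separated molecules at ωB97M-V/def2-TZVP//B3LYP-D3(BJ)/def2-SVP in the gas phase came out 6.1 kcal/mol too high. The blind forecast of -32.0 kcal/mol for the reaction energy in electronic energy between the separate, relaxed molecules of the two sides at ωB97M-V/def2-TZVP//B3LYP-D3(BJ)/def2-SVP in the gas phase came out 1.2 kcal/mol too high, which counts as a hit.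

That is only one way of quoting the same saddle point. With vibrations counted, going from electronic energy to electronic energy with zero-point energy at B3LYP-D3(BJ)/def2-SVP in the gas phase raises the barrier, counted from the separated molecules, by 1.8 kcal/mol. The next kind along is a barrier in enthalpy above the separated molecules at ωB97M-V/def2-TZVP//B3LYP-D3(BJ)/def2-SVP in the gas phase that comes to 9.9 kcal/mol. Free energy brings a barrier in free energy (harmonic, 1 atm) above the separated molecules at ωB97M-V/def2-TZVP//B3LYP-D3(BJ)/def2-SVP in the gas phase that comes to 23.8 kcal/mol. Treating the low modes differently yields a barrier in free energy (low modes after Grimme, 1 atm) above the separated molecules at ωB97M-V/def2-TZVP//B3LYP-D3(BJ)/def2-SVP in the gas phase that comes to 24.1 kcal/mol. The standard state of a free energy for dissolved species is a fixed concentration of one mole per litre for every species in place of a fixed gas pressure. Quoted that way, the result is a barrier in free energy (harmonic, 1 M) above the separated molecules at ωB97M-V/def2-TZVP//B3LYP-D3(BJ)/def2-SVP in the gas phase that comes to 21.9 kcal/mol.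

The method is the other thing that can be changed while the geometries stay as they are: the barrier in electronic energy above the separated molecules in the gas phase, always with the saddle point and the minima on both sides as optimised at B3LYP-D3(BJ)/def2-SVP, comes to 4.6 kcal/mol at B3LYP-D3(BJ)/def2-SVP, 7.8 kcal/mol at B3LYP-D3(BJ)/def2-TZVP, 1.7 kcal/mol at PBE0-D3(BJ)/def2-SVP, 9.1 kcal/mol at ωB97X-D/6-311+G(d,p) and 8.9 kcal/mol at ωB97M-V/def2-TZVP. Against the geometry's own level, in electronic energy in the gas phase, the change from B3LYP-D3(BJ)/def2-SVP to B3LYP-D3(BJ)/def2-TZVP//B3LYP-D3(BJ)/def2-SVP raises the barrier, counted from the separated molecules, by 3.2 kcal/mol. With the other hybrid functional, in electronic energy in the gas phase, the change from B3LYP-D3(BJ)/def2-SVP to PBE0-D3(BJ)/def2-SVP//B3LYP-D3(BJ)/def2-SVP lowers the barrier, counted from the separated molecules, by 2.9 kcal/mol. Finally, in electronic energy in the gas phase, the change from B3LYP-D3(BJ)/def2-SVP to ωB97X-D/6-311+G(d,p)//B3LYP-D3(BJ)/def2-SVP raises the barrier, counted from the separated molecules, by 4.5 kcal/mol.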